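Let us start with what the drawing tells you. The reactant is `[H]/N=[C:3](\[N:5]=[CH:2]/N)[CH:9](C)[CH3:4]`. C3 is an amidine-type carbon: it carries an imine nitrogen with its hydrogen, it is bonded to N5, and it is bonded to C9. C9 is the central carbon of an isopropyl group, with one methyl group that stays a spectator and one, C4, that holds H4. On the other side, N5 is double-bonded to C2, and C2 carries an amino group and one hydrogen.

Now look at the products, `C[CH:9]=[CH2:4]` and `N=[C:3]=[N:5][CH2:2]N`. What has to happen? H4 leaves C4 and ends up on C2: C4-H4 breaks, and C2-H4 forms. C9-C3 breaks, which cuts the molecule into two fragments. C9-C4 rises to a double bond and gives you propene. C3-N5 rises to a double bond, while C2-N5 drops to a single bond. Count the atoms involved: C2, N5, C3, C9, C4 and H4. At the transition state the reacting atoms form a ring of six atoms.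

That leaves you with questions the drawing cannot settle. Where along the path does the transition state lie? How far have the three bonds that form or break come when the molecule gets there? How high is the barrier?

Two conventions, and then we walk. For the energies, the level is B3LYP-D3(BJ)/def2-SVP in the gas phase and the energies are given in electronic energy, unless something else is named; a barrier is counted from the minimum at the reactant end of the path. For the bonds, the bond orders are of Wiberg's kind, in the IAO basis and the charges are IAO charges.

Take a point on the reactant side and look at three things: the distance from H4 to C2, the grip of C4 on H4, and the link from the isopropyl carbon to C3. In the calculation, 24% into the stretch of the path in which the bonds change, the electronic energy at B3LYP-D3(BJ)/def2-SVP in the gas phase stands at 44.1 kcal/mol above the minimum at the reactant end of the path; C2-H4 is 1.71 Å long (bond order 0.09), C4-H4 is 1.10 Å long (0.86), C9-C3 is 1.90 Å long (0.75).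

Where is the top? The computed path shows that the transition state lies at 53% of the stretch of the path in which the bonds change. And how do the three bonds stand there? You find that C2-H4, C4-H4 and C9-C3 are about equally far along at the transition state. As for the overall form, the path runs in one stage.

How high is it, then? The path's own level yields a barrier in electronic energy above the minimum at the reactant end of the path at B3LYP-D3(BJ)/def2-SVP in the gas phase that comes to 67.7 kcal/mol. A single-point energy on the same geometry yields a barrier in electronic energy above the minimum at the reactant end of the path at ωB97M-V/def2-TZVP//B3LYP-D3(BJ)/def2-SVP in the gas phase that comes to 74.5 kcal/mol.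

Now go on to the product end. Look at the same three contacts again and ask yourself whether you are now seeing propene beside the carbodiimide fragment. According to the calculation, 99% into the stretch of the path in which the bonds change, the electronic energy at B3LYP-D3(BJ)/def2-SVP in the gas phase stands at 47.9 kcal/mol above the minimum at the reactant end of the path; C2-H4 is 1.10 Å long (bond order 0.87), C4-H4 is 1.92 Å long (0.05), C9-C3 is 2.56 Å long (0.04).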